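Start with the groups on and next to the reacting atoms in `[CH3:5][OH:1].Cc1cccc(/[CH:3]=[N:9]/C)c1>>[CH2:5]=[O:1].Cc1cccc([CH2:3][NH:9]C)c1`. The step drawn here, read from left to right, is an uncatalysed transfer of two hydrogens from an alcohol to an imine.

The alcohol is methanol, `[CH3:5][OH:1]`. Its carbon, C5, carries three hydrogens, one of them named H5, and its oxygen, O1, carries one hydrogen, named H1. This partner has nothing else attached to it: no ring and no further carbon. The imine is `C/[N:9]=[CH:3]/c1cccc(C)c1`. Its carbon, C3, carries one hydrogen and a benzene ring, and that ring has a methyl group meta to C3. Its nitrogen, N9, carries a methyl group and no hydrogen. C3 and N9 are joined by a double bond.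

The two hydrogens that move sit on neighbouring atoms of methanol, and they end up on neighbouring atoms of the imine. H5 passes from carbon to carbon, from C5 to C3. H1 passes from oxygen to nitrogen, from O1 to N9. In bond terms, H5-C5 breaks and H5-C3 forms. O1-H1 breaks and H1-N9 forms. C5-O1 rises to a double bond, and C3-N9 drops to a single bond. No carbon-carbon bond forms or breaks anywhere in the step, and the benzene ring and both methyl groups stay as drawn.

What comes out is formaldehyde, `C=O`, and a secondary amine, `C[NH:9][CH2:3]c1cccc(C)c1`: C3 now bears two hydrogens next to the ring, and N9 now bears a hydrogen next to its methyl group.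

The geometries come from B3LYP-D3(BJ)/def2-SVP; the barriers, electronic energies in the gas phase, count from the separated molecules. This step's barrier is 27.3 kcal/mol at B3LYP/def2-SVP and 20.9 kcal/mol at B3LYP-D3(BJ)/def2-SVP: it moves by -6.4 kcal/mol. Its class, 76 steps computed alike, has a median of -6.5 kcal/mol for that change, with eight of ten from -7.9 kcal/mol to -5.5 kcal/mol: this step lies inside that span. A next step of this class computed alike: its barrier at B3LYP/def2-SVP plus the class's median, give or take 1.4 kcal/mol, is what to expect at B3LYP-D3(BJ)/def2-SVP: it held in eight of ten or more of these steps. For this step the sum is 20.8 kcal/mol and the barrier at B3LYP-D3(BJ)/def2-SVP 20.9 kcal/mol: 0.1 kcal/mol apart, within the allowance; taken as it is, the barrier at B3LYP/def2-SVP misses that at B3LYP-D3(BJ)/def2-SVP by 6.4 kcal/mol; this step is one of the 76 steps counted. This step's barrier is better taken from ωB97M-V/def2-TZVP, which on the same geometries gives 31.1 kcal/mol.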